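What sits on the atoms that take part? The reactant `[H]/[N:4]=[CH:5]/C[O:8][C:6](C)(C)[CH3:9]` has a nitrogen, N4, with one hydrogen on it, double-bonded to C5. C5 is an imine carbon with one hydrogen of its own, and its other neighbour is a methylene group. That methylene links to the ether oxygen O8. O8 is bonded in turn to C6, a carbon that carries three methyl groups, and one of these, C9, holds the named hydrogen H9. N4 and C9 therefore sit at the two ends of one chain that runs through C5, the methylene, O8 and C6.

The reaction as drawn is `[H]/[N:4]=[CH:5]/C[O:8][C:6](C)(C)[CH3:9]>>C[C:6](C)=[CH2:9].C1[O:8][CH:5]1[NH2:4]`.

What does that drawing demand? Two bonds form and two break: N4-H9 forms, C5-O8 forms, C9-H9 breaks and C6-O8 breaks. C6-C9 rises to a double bond, and C5-N4 drops to a single bond. One product is an alkene that keeps the two remaining methyl groups. The other product holds a three-membered ring of two carbons and one oxygen, with an amino group on one of the ring carbons. At the transition state the reacting atoms form a ring of six atoms: N4, C5, O8, C6, C9 and H9.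

What would someone working from the drawing alone foresee? The forecaster reasoned that O8 was a weak nucleophile toward C5. It reasoned that N4 was a poor partner for a carbon-hydrogen bond on an unactivated methyl group. The forecaster thought that both points should push the barrier up. The forecaster judged the step to be unfavourable overall, and it reasoned that this would make the transition state late and product-like. Attack of O8 on C5 was expected to lead, since that attack should build charge on N4 and weaken C6-O8. The hydrogen should move only then, trailing the heavy atoms. The forecaster pictured a path through a single transition state that would run in two discernible stages.

Each of these claims can be tested, one at a time. Two conventions come ahead of any number. Energies are given in electronic energy at B3LYP-D3(BJ)/def2-SVP in the gas phase, unless something else is named, and a barrier is counted from the minimum at the reactant end of the path. Bond orders are Wiberg bond orders in the IAO basis.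

Now the path, from the reactant end onward. In what state are the four bonds partway up the climb? At 24% of the stretch of the path in which the bonds change the electronic energy at B3LYP-D3(BJ)/def2-SVP in the gas phase is 36.8 kcal/mol above the minimum at the reactant end of the path, with N4-H9 at 1.70 Å (bond order 0.11), C5-O8 at 2.26 Å (0.07), C9-H9 at 1.11 Å (0.82), C6-O8 at 1.86 Å (0.69). The question to carry forward is where the top of the climb lies on this stretch. The transition state comes at 46% of the stretch of the path in which the bonds change. The blind forecast that the transition state would be late does not hold: judged by how far the bond changes have come, the transition state is central.

What do the same four bonds look like at that top? At 46% of the stretch of the path in which the bonds change the electronic energy at B3LYP-D3(BJ)/def2-SVP in the gas phase is 61.1 kcal/mol above the minimum at the reactant end of the path, with N4-H9 at 1.20 Å (bond order 0.55), C5-O8 at 2.17 Å (0.22), C9-H9 at 1.52 Å (0.32), C6-O8 at 2.08 Å (0.32). Which of the two forming bonds stands further on there? At the transition state, C5-O8 is less advanced than N4-H9. And the two breaking bonds, each set against the forming C5-O8? At the transition state, C9-H9 is further along than C5-O8, and C6-O8 is further along than C5-O8 at the transition state.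

How high is that top? The calculation gives a 61.1 kcal/mol barrier in electronic energy above the minimum at the reactant end of the path at B3LYP-D3(BJ)/def2-SVP in the gas phase. Beside it stands a 68.7 kcal/mol barrier in electronic energy above the minimum at the reactant end of the path at ωB97M-V/def2-TZVP//B3LYP-D3(BJ)/def2-SVP in the gas phase. The blind forecast of 47.0 kcal/mol for the barrier in electronic energy above the minimum at the reactant end of the path at B3LYP-D3(BJ)/def2-SVP in the gas phase lies 14.1 kcal/mol under the calculated value.

The sequence along the whole stretch is the next thing to test. The blind forecast that C5-O8 would change before N4-H9 along the path does not hold: along the path C5-O8 lags behind N4-H9. The two forming bonds can be placed on the stretch: N4-H9 is half changed at 43% of the stretch of the path in which the bonds change, and C5-O8 is half changed at 69% of that stretch. Does the hydrogen leave C9 and reach N4 as two separate events? Along the path C9-H9 and N4-H9 change together. And the breaking C6-O8, set against the forming C5-O8? Along the path C6-O8 changes before C5-O8. How many stages does all this make? The blind forecast that the path would run in two stages does not hold: the path has a single stage.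

One more look goes to the same four bonds, at the far edge of the stretch. At 98% of the stretch of the path in which the bonds change the electronic energy at B3LYP-D3(BJ)/def2-SVP in the gas phase is 35.8 kcal/mol above the minimum at the reactant end of the path, with N4-H9 at 1.01 Å (bond order 0.88), C5-O8 at 1.65 Å (0.71), C9-H9 at 2.14 Å (0.03), C6-O8 at 2.60 Å (0.02). The point at 98% of that stretch is not the path's end: its energy stands 13.2 kcal/mol above the minimum at the product end of the path. The step as drawn carries a reaction energy of 22.6 kcal/mol in electronic energy between the minima at the two ends of the path at B3LYP-D3(BJ)/def2-SVP in the gas phase.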